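Chloro member: `C[C:4](=[CH2:3])[O:5][CH2:7]/[CH:9]=[CH:8]/Cl>>C[C:4]([CH2:3][C@H:8](Cl)[CH:9]=[CH2:7])=[O:5]`. Methyl member: `C[C:4](=[CH2:3])[O:5][CH2:7]/[CH:9]=[CH:8]/C>>C[C:4]([CH2:3][C@@H:8](C)[CH:9]=[CH2:7])=[O:5]`.

Each of the two reactions drawn here, read from left to right, is a Claisen-type [3,3]-sigmatropic rearrangement of an allyl vinyl or allyl aryl ether, sulfide or amine.

Single change between the two: C8 carries a chlorine atom in the chloro member and a methyl group in the methyl member, and nothing else differs. Each reactant is an open-chain ether. O5 links two carbons: C4, which bears a methyl group and a double bond to the methylene end C3, and C7, a methylene joined to C9. C9 is double-bonded to C8. In both members, C3-C8 forms and O5-C7 breaks. C4-O5 rises to a double bond, C7-C9 rises to a double bond, C3-C4 drops to a single bond and C9-C8 drops to a single bond. Note for later: the changed group sits right on C8, an atom that gains a bond. Each product is a methyl ketone with its carbonyl at C4 and O5. C3 links C4 to C8, and C8 holds a hydrogen, the changed group and a vinyl unit made of C9 and C7.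

No lower barrier is named where the two lie within 1.0 kcal/mol; the zero of both barriers is the reactant at its lowest located minimum; electronic energy and the gas phase hold for every barrier here; one set of geometries, from B3LYP-D3(BJ)/def2-SVP, serves both levels. The chloro member comes to a barrier of 34.7 kcal/mol at M06-2X/def2-TZVP, the methyl member to one of 33.5 kcal/mol; the methyl member's is the lower by 1.2 kcal/mol. At ωB97M-V/def2-TZVP, the chloro member has a barrier of 33.8 kcal/mol and the methyl member one of 32.5 kcal/mol: the two lie 1.3 kcal/mol apart, and the methyl member has the lower barrier. From M06-2X/def2-TZVP to ωB97M-V/def2-TZVP the chloro member's barrier moves by -0.9 kcal/mol and the methyl member's by -1.0 kcal/mol; the methyl member's barrier less the chloro member's makes a gap of -1.2 kcal/mol before the change and of -1.3 kcal/mol after, a move of 0.1 kcal/mol. Over 1,459 counted pairs, made of 1,490 reactions of this class, the same change of level moves a barrier by 1.2 kcal/mol in the median and a pair's gap by 0.2 kcal/mol, sizes without sign; eight of ten gaps move by 0.4 kcal/mol or less; counted over the 820 pairs whose gap is called at M06-2X/def2-TZVP: the same order at ωB97M-V/def2-TZVP in 753, the other order in none, too close to call in 67; the count holds this pair too. When a further pair of the class is taken up, carry the gap over from M06-2X/def2-TZVP to ωB97M-V/def2-TZVP unchanged and allow 0.4 kcal/mol, which covers eight cases of ten; against a gap's 0.2 kcal/mol, a barrier's own median move is 1.2 kcal/mol: twice as much or more; how true either level is lies outside these numbers. The gap of this pair moves by 0.1 kcal/mol, which lies within the 0.4 kcal/mol of eight in ten; and the order stands: the lower barrier is the methyl member's at M06-2X/def2-TZVP and at ωB97M-V/def2-TZVP.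

How often such an estimate holds was counted on some computed cases of the class; for further cases it may hold less often.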